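In `COC(=O)[c:4]1[n:2][n:1][cH:8][n:5][n:9]1.CC(C)[C:7]#[CH:6]>>COC(=O)[C@:4]12[N:2]=[N:1][C@H:8]([N:5]=[N:9]1)[C:7](C(C)C)=[CH:6]2`, the bonds you have to make are C4-C6 and C8-C7. As drawn, from left to right, this step is a Diels-Alder reaction of an azine with an alkyne. What is the azine? It is `COC(=O)[c:4]1[n:2][n:1][cH:8][n:5][n:9]1`, a ring of six atoms, four of them nitrogen and two of them carbon. Which carbons are they? C4 carries the methyl ester group, and C8 carries a hydrogen. And what is the alkyne? It is `[CH:6]#[C:7]C(C)C`, a terminal alkyne: C6 carries a hydrogen, and C7 carries an isopropyl group. Now pair the ends as drawn. C4, with its ester group, takes C6, the alkyne carbon with the hydrogen, and C8 takes C7, the alkyne carbon with the isopropyl group. What do you get? You get one molecule, `COC(=O)[C@:4]12[CH:6]=[C:7](C(C)C)[C@H:8]([N:1]=[N:2]1)[N:5]=[N:9]2`, with C4 and C8 as its two bridgehead carbons. Three bridges of two atoms each join them: N2 and N1, N9 and N5, C6 and C7. Which bonds are gone? None outright, but you do have to undo the ring of the azine as drawn: C4-N9, C4-N2, N5-C8 and N1-C8 each drop to a single bond. Where does that leave the nitrogens? N2-N1 and N9-N5 each rise to a double bond. And the alkyne? C6-C7, a triple bond in the alkyne, is a double bond in the product. Count the bonds at the bridgeheads: C4 and C8 each have four single bonds on the product side. Throughout this class two molecules become one; each reaction energy is the difference between the separate, relaxed molecules of the two sides: what the product side has, less what the reactant side has; the level is B3LYP-D3(BJ)/def2-SVP in the gas phase, for geometries and harmonic frequencies too. The electronic reaction energy of this step, -45.4 kcal/mol, becomes -42.2 kcal/mol with zero-point energy: the correction amounts to +3.2 kcal/mol. Every vibration keeps some energy even at absolute zero, its zero-point energy, and the correction is the change of that energy; one molecule made from two has more vibrations than the two had together. Class aside, over 30,156 computed steps in which two molecules become one, none larger than 28 non-hydrogen atoms, +4.5 kcal/mol is the median correction, and from +3.4 kcal/mol to +5.6 kcal/mol lie four in five; where no class is known, the rule by the count of molecules serves: add 4.5 kcal/mol to the electronic reaction energy and keep a margin of 1.1 kcal/mol. That count is mostly of cycloadditions, though, and a whole class of any kind can lie outside its margin. Counting this class alone, 182 steps give a median correction of +3.5 kcal/mol, four in five between +3.0 kcal/mol and +3.9 kcal/mol; the step told here stands inside that range. To estimate the reaction energy with zero-point energy of a further step of this class, add 3.5 kcal/mol to its electronic reaction energy and allow a margin of 0.5 kcal/mol, that range's farthest reach from its median, which covers at least four in five of the counted steps; the margins told here describe the correction's spread, not the reaction energy's accuracy. This step by the count of molecules: -40.9 kcal/mol, against -42.2 kcal/mol from the calculation, a gap of 1.3 kcal/mol, outside the count's margin of 1.1 kcal/mol. Worked with the class's median, -45.4 kcal/mol plus 3.5 kcal/mol comes to -41.9 kcal/mol, which lies 0.3 kcal/mol from the computed -42.2 kcal/mol, inside the class's margin of 0.5 kcal/mol; here the class's rule comes nearer.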